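`CC[C:1]1=[CH:7][C@:5]2(C)[N:10]=[N:2][C@H:3]1[N:6]=[N:8]2`

Take C5-N8 and N6-C3, the two bonds you have to find in this drawing: `CC[C:1]1=[CH:7][C@:5]2(C)[N:10]=[N:2][C@H:3]1[N:6]=[N:8]2>>CC[c:1]1[cH:3][n:2][n:10][c:5](C)[cH:7]1.[N:6]#[N:8]`. As drawn, from left to right, this step is a retro-Diels-Alder loss of dinitrogen from the bicyclic adduct of an azine and an alkyne. What stands on the left? One bicyclic molecule, with C3 and C5 as its bridgeheads and three bridges of two atoms each between them: C1 and C7, N2 and N10, N6 and N8, each pair drawn with a double bond. C3 carries a hydrogen and C5 a methyl group; on the carbon bridge, C1 carries an ethyl group and C7 a hydrogen. What stands on the right? Two molecules. One is `CC[c:1]1[cH:3][n:2][n:10][c:5](C)[cH:7]1`, a six-membered ring of C1, C3, N2, N10, C5 and C7; the other is `[N:6]#[N:8]`, dinitrogen, made of N6 and N8. Which bonds are gone? C5-N8 breaks and N6-C3 breaks, and the pair N6 and N8 leaves both bridgeheads. Which bonds are new? No atom finds a new partner. N8-N6 rises to a triple bond. C5-N10, C5-C7, C3-N2 and C3-C1, drawn single on the left, gain double-bond character in the ring. N2-N10 and C7-C1, drawn double on the left, are now bonds of that same ring.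

By reaction energy is meant the difference between the separate, relaxed molecules of the two sides; the energies are electronic, in the gas phase; one set of geometries, optimised at B3LYP-D3(BJ)/def2-SVP, serves both levels. From B3LYP/def2-SVP to B3LYP-D3(BJ)/def2-SVP this step's reaction energy goes from -64.0 kcal/mol to -58.9 kcal/mol; that is a shift of +5.1 kcal/mol. In this class, with 44 steps counted, the shift has a median of +5.1 kcal/mol, eight of ten from +5.0 kcal/mol to +5.3 kcal/mol; among those counted, this step lies inside that span. For a further step of this class, the reaction energy at B3LYP-D3(BJ)/def2-SVP is estimated as the one at B3LYP/def2-SVP plus 5.1 kcal/mol; 0.2 kcal/mol is the margin, as far as that span reaches from the median; that margin is on the change of level alone. On this step -64.0 kcal/mol plus 5.1 kcal/mol gives -58.9 kcal/mol, which is the value computed at B3LYP-D3(BJ)/def2-SVP to the tenth.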